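The forecaster could see the two drawn molecules, the list of bonds that change, and the level and medium asked for; no energy, length or bond order from the calculation was at hand. What the drawings give is this: partner A is `[O-:8][N+:6]#[C:9]Cl`, which bears N6, O8 and C9, and partner B is `CCO[C:5]1=[CH:2]C(=O)CCC1`, which bears C2 and C5. In partner A a chlorine atom sits on C9, which is drawn with a triple bond to N6, and N6 carries a formal positive charge next to the formally negative O8. In partner B the double bond C2-C5 lies in a six-membered ring; C5 bears the ethoxy group and C2 is joined to the ketone carbon. The whole step is `Cl[C:9]#[N+:6][O-:8].CCO[C:5]1=[CH:2]C(=O)CCC1>>CCO[C@:5]12CCCC(=O)[C@H:2]1[C:9](Cl)=[N:6][O:8]2`. The bond C9-C2 forms and the bond O8-C5 forms, so a new ring is fused onto the carbocycle. The reacting atoms C9, N6, O8, C5 and C2 make up a ring of five atoms at the saddle point.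

The forecaster reasoned that the lone pair of the ethoxy oxygen feeds into the double bond and makes C2 its electron-rich end and C5 its electron-poor end. It reasoned that C9 is the electrophilic end of partner A and O8 the nucleophilic end. The forecaster concluded that the pairing of the ends is the electronically suited one and that the strongest orbital interaction would run between C9 and C2. The contact C9-C2 was therefore expected to be the shorter of the two at the saddle point. The contact O8-C5 was expected to be the longer one, since the forecaster pictured C5 as the more heavily substituted carbon. For the barrier, the forecaster thought a small and reactive partner A facing an electron-rich alkene should react readily. Against that, the forecaster argued that partner B would give up the conjugation of its vinylogous ester and that a quaternary centre would have to be built at C5. The forecaster assumed a strongly exothermic addition and inferred that the saddle point should still look like the reactants.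

The geometry comes next. The optimised saddle point has C9-C2 at 2.26 Å at the transition state. The forecast of 2.15 Å for C9-C2 was 0.11 Å too short, which counts as a hit. The second contact appears as O8-C5 at 2.53 Å. For this oxygen-carbon distance, the forecast of 2.55 Å for O8-C5 was 0.02 Å too long, which counts as a hit. At the other end of the path the same bonds stand as C9-C2 at 1.51 Å at the product end of the path and O8-C5 at 1.45 Å.

How far have the bonds come at the saddle point? A convention is needed here: the bond orders are of Wiberg's kind, in the IAO basis and the charges are IAO charges, at B3LYP-D3(BJ)/def2-SVP. By this count, C9-C2 stands at 24% of its change in bond order at the transition state, and O8-C5 stands at 14% of its change in bond order. On average the two forming bonds stand at 19% of their change in bond order. On the place of the saddle point along the path, the blind forecast that the transition state would be early holds: the saddle point is early.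

The energies remain, and for them barriers are counted from the separated molecules; unless something else is named they are given in electronic energy, in the gas phase, at ωB97M-V/def2-TZVP//B3LYP-D3(BJ)/def2-SVP. Splitting the barrier at the level of the geometry into its parts, the 14.2 kcal/mol of electronic energy to distort partner A, the 8.1 kcal/mol of electronic energy to distort partner B and the electronic interaction energy of -18.6 kcal/mol between them add up to the barrier of 3.7 kcal/mol in electronic energy above the separated molecules at B3LYP-D3(BJ)/def2-SVP in the gas phase. The reaction as a whole has a -54.6 kcal/mol reaction energy in electronic energy between the separate, relaxed molecules of the two sides at ωB97M-V/def2-TZVP//B3LYP-D3(BJ)/def2-SVP in the gas phase. The climb itself is found as a barrier in electronic energy above the separated molecules at ωB97M-V/def2-TZVP//B3LYP-D3(BJ)/def2-SVP in the gas phase that comes to 8.9 kcal/mol. The blind forecast of 13.0 kcal/mol for the barrier in electronic energy above the separated molecules at ωB97M-V/def2-TZVP//B3LYP-D3(BJ)/def2-SVP in the gas phase was 4.1 kcal/mol too high.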